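Start with the groups in `C[C:7](C#N)=[N+:2]=[N-:3].N#C[C:5]#[C:6]C#N>>C[C@:7]1(C#N)[N:2]=[N:3][C:6](C#N)=[C:5]1C#N`: C7, C5 and C6 are the three carbons that react, each carries one cyano group, and C7 has a methyl group besides. The step drawn here, read from left to right, is a 1,3-dipolar cycloaddition of a diazo compound to an alkyne. In the diazo compound `C[C:7](C#N)=[N+:2]=[N-:3]`, C7 is double-bonded to N2, which carries the positive formal charge, and N2 is double-bonded to the terminal N3, which carries the negative one. The alkyne `N#C[C:5]#[C:6]C#N` is symmetric as drawn: the labels alone tell C5 from C6. C7-C5 and N3-C6 are the two new bonds. C7-N2 drops to a single bond. C5-C6, a triple bond in the alkyne, is a double bond in the product `C[C@:7]1(C#N)[N:2]=[N:3][C:6](C#N)=[C:5]1C#N`. Neither nitrogen bears a formal charge there. The new ring runs through C7, N2, N3, C6 and C5. C7 ends up with four single bonds, to the methyl carbon, the cyano carbon, N2 and C5, and the product is drawn with a defined configuration at that carbon.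

Nothing was optimised in a solvent model: the gas-phase geometries are kept, and the energy in such a model is computed on them as they are; the barriers told here are electronic energies, all at B3LYP-D3(BJ)/def2-SVP; a barrier is counted from the separated molecules. For this step the calculation gives a barrier of 9.2 kcal/mol in a conductor-like polarizable continuum model of acetonitrile and of 9.1 kcal/mol in the SMD (solvation model based on density) continuum model of acetonitrile: the change of model shifts the barrier by -0.1 kcal/mol. In the class as counted, 520 steps, the shift of the barrier has -0.8 kcal/mol as its median and -1.3 kcal/mol to -0.2 kcal/mol as the span of eight in ten; this step belongs to those counted and lies above that span. Turning to a further step of this class, its barrier in the conductor-like model of acetonitrile less 0.8 kcal/mol stands for the one in the SMD model of acetonitrile; the margin on that is 0.6 kcal/mol, the farthest that the span runs from its median; what the margin covers is the shift's spread among the counted steps, not a model's error; at 0.6 kcal/mol the margin is over half of the median's 0.8 kcal/mol: the rule says which way the barrier shifts rather than how far. Taking this step as the case, 9.2 kcal/mol less 0.8 kcal/mol is 8.4 kcal/mol; the barrier computed in the SMD model of acetonitrile is 9.1 kcal/mol, a distance of 0.7 kcal/mol, outside the margin; without the 0.8 kcal/mol of the rule the gap is 0.1 kcal/mol, the smaller of the two: here the 0.8 kcal/mol takes the estimate further off.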